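On seeing `[CH2:5]=[CH:2]/[C:8](C)=[CH:9]/C` and `C[C:8]1=[CH:2][CH2:5][CH:9]1C`, the forecaster thought of a ring closure of a conjugated diene in which no bond breaks. The drawn structures say this much. C9 and C5 are the two ends of the diene, and the C9-C5 bond forms. C8-C9 drops to a single bond, C2-C5 drops to a single bond, and C8-C2 rises to a double bond. The product is a ring of four carbon atoms that carries two methyl groups, one on C9 and one on C8.

What would such a closure cost? The forecaster reasoned that the price should lie in twisting the diene and giving up its conjugation. It reasoned that the small ring would stand above the open diene in energy. The forecaster argued that the barrier should be the barrier of the reverse opening plus that energy difference. The two methyl groups were expected to shift this value only slightly upward.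

Where on the path would the saddle point lie? The forecaster inferred that a closure going up in energy should have a transition state resembling the product, with the ends already turned toward each other. It therefore guessed a late transition state. The new bond was expected to be still longer than a single bond there.

What has to be known before anything else is whether there is one saddle point to speak of. In the calculation the path has a single stage, and the saddle point, where the reacting atoms form a ring of four, carries a single imaginary frequency of 605i cm-1.

How long is the new bond there? The optimised structure has C9-C5 measuring 2.16 Å at the transition state, against C9-C5 measuring 1.57 Å at the product end of the path. On this distance, the blind forecast of 2.15 Å for C9-C5 at the transition state was 0.01 Å too short, which counts as a hit.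

How high is the climb? A convention is needed for that: what follows is electronic energy at ωB97M-V/def2-TZVP on geometries from B3LYP-D3(BJ)/def2-SVP in the gas phase wherever nothing else is named, with each barrier counted from the minimum at the reactant end of the path. Does the answer hang on the functional? On the geometries optimised at B3LYP-D3(BJ)/def2-SVP, the saddle point's and those of the minima on both sides, the barrier in electronic energy above the minimum at the reactant end of the path in the gas phase comes to 40.9 kcal/mol at B3LYP-D3(BJ)/def2-SVP, 42.3 kcal/mol at M06-2X/def2-TZVP and 41.2 kcal/mol at ωB97M-V/def2-TZVP. The closure itself comes with a reaction energy in electronic energy between the minima at the two ends of the path at ωB97M-V/def2-TZVP//B3LYP-D3(BJ)/def2-SVP in the gas phase that comes to 4.1 kcal/mol. The value to be judged is a barrier of 41.2 kcal/mol in electronic energy above the minimum at the reactant end of the path at ωB97M-V/def2-TZVP//B3LYP-D3(BJ)/def2-SVP in the gas phase. The blind forecast of 43.0 kcal/mol for the barrier in electronic energy above the minimum at the reactant end of the path at ωB97M-V/def2-TZVP//B3LYP-D3(BJ)/def2-SVP in the gas phase was 1.8 kcal/mol too high, which counts as a hit.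

How far have the bonds come at the saddle point? Here the bond orders are of Wiberg's kind, in the IAO basis and the charges are IAO charges, at B3LYP-D3(BJ)/def2-SVP. The four bonds of the reacting ring show a C9-C5 bond order of 0.60 at the transition state, a C8-C9 bond order of 1.31 and a C8-C2 bond order of 1.55. The remaining one has a C2-C5 bond order of 1.38. By this count C9-C5 has made 58% of its change in bond order. As to the place of the saddle point on the path, the blind forecast that the transition state would be late does not hold: the transition state is central.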